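How high is the barrier when these two ketenes join, and what does the transition state look like?

Seeing only the two structures, the forecaster reasoned that each ketene should be strongly polarized: the terminal alkene carbon should be nucleophilic, the central carbon should be electrophilic, and the oxygen should carry negative character. Before we follow that thought further, let us put names on the atoms.

The step drawn here, read from left to right, is a [2+2] cycloaddition of two ketenes to a 4-alkylidene beta-lactone (the diketene type).

Partner A is `CC[CH:4]=[C:8]=O`, which bears C4 and C8, and partner B is `CC(C)C=[C:5]=[O:3]`, which bears O3 and C5. Reading the drawings, C4 bears the ethyl group and C8 is the central carbon of partner A, while C5 is the central carbon of partner B and O3 is its oxygen. The product is drawn with a four-membered ring. Two bonds form, C4-C5 and C8-O3, and C4-C8 and C5-O3 each drop to a single bond. C5 keeps a double bond to the carbon that bears the isopropyl group.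

Now back to the forecaster's line of thought. The forecaster reasoned that the nucleophilic C4 would reach toward C5 and that O3 would swing in toward C8 only then. The forecaster expected C4-C5 to be the advanced bond at the transition state, and C8-O3 would still be long. With one bond largely formed and the other barely begun, the forecaster judged the transition state to be central. On the energy, the forecaster reasoned that the out-of-plane orbitals on the central carbon should allow a favourable perpendicular approach (a mistake about the orbitals, since it is the ketene's in-plane C=O π* that favours this approach), while the step should still need activation. The forecaster guessed a barrier on those grounds, to be counted from the complex of the two partners.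

Now for the calculation, and geometry comes first. Begin with the bond between the two carbon atoms. The optimised saddle point has C4-C5 measuring 1.69 Å at the transition state. The forecast of 2.20 Å for C4-C5 came out 0.51 Å too long. The finished bond has C4-C5 measuring 1.51 Å at the product end of the path.

Next, take the other side of the ring, where the oxygen of partner B meets the central carbon of partner A. At the saddle point the calculation shows C8-O3 measuring 2.44 Å at the transition state. The forecast of 2.70 Å for C8-O3 came out 0.26 Å too long. The closed ring then has C8-O3 measuring 1.39 Å at the product end of the path.

Lengths are one yardstick and bond orders are another, so let us turn to the second. The charges are IAO charges and the bond orders are of Wiberg's kind, in the IAO basis, at B3LYP-D3(BJ)/def2-SVP. The two new bonds carry a C4-C5 bond order of 0.67 at the transition state and a C8-O3 bond order of 0.14. The two bonds drawn double in the ketenes stand at a C4-C8 bond order of 1.22 and a C5-O3 bond order of 1.46. Put as progress, C4-C5 stands at 67% of its change in bond order, and C8-O3 stands at 13% of its change in bond order. The two forming bonds have made 40% of their change in bond order on average. The blind forecast that the transition state would be central holds: the saddle point is central. The path has a single stage, and along the path C4-C5 changes before C8-O3.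

That leaves the energy you asked about. What follows is electronic energy at ωB97M-V/def2-TZVP on geometries from B3LYP-D3(BJ)/def2-SVP in the gas phase wherever nothing else is named, with each barrier counted from the complex of the two partners. The step as a whole comes to a -29.8 kcal/mol reaction energy in electronic energy between the minima at the two ends of the path at ωB97M-V/def2-TZVP//B3LYP-D3(BJ)/def2-SVP in the gas phase.

Now for the climb itself, which we can split between the two partners. The electronic distortion energy of partner A at B3LYP-D3(BJ)/def2-SVP in the gas phase, 11.2 kcal/mol, is smaller than that of partner B, 28.1 kcal/mol. The 11.2 kcal/mol of electronic energy to distort partner A, the 28.1 kcal/mol of electronic energy to distort partner B and the electronic interaction energy of -22.2 kcal/mol between them add up to the barrier of 17.1 kcal/mol in electronic energy above the separated molecules at B3LYP-D3(BJ)/def2-SVP in the gas phase.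

The figure for your question is a 20.3 kcal/mol barrier in electronic energy above the complex of the two partners at ωB97M-V/def2-TZVP//B3LYP-D3(BJ)/def2-SVP in the gas phase. The blind forecast of 25.0 kcal/mol for the barrier in electronic energy above the complex of the two partners at ωB97M-V/def2-TZVP//B3LYP-D3(BJ)/def2-SVP in the gas phase came out 4.7 kcal/mol too high.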